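`C[N+:9](C)([C@@H:4](c1ccccc1Cl)[CH:2]=[CH2:8])[O-:7]`

C8-O7 forms and C4-N9 breaks in `C[N+:9](C)([C@@H:4](c1ccccc1Cl)[CH:2]=[CH2:8])[O-:7]>>C[N:9](C)[O:7][CH2:8]/[CH:2]=[CH:4]\c1ccccc1Cl`. As drawn, from left to right, this step is a [2,3]-Meisenheimer rearrangement of an allylic amine oxide.

What is the reactant? It is a neutral molecule with two formal charges, plus on N9 and minus on O7, the oxygen of the amine oxide. N9 bears two methyl groups, O7 and C4.

What sits at the reacting carbons? C4 is a stereocentre carrying one hydrogen, an ortho-chlorophenyl ring and a vinyl group, in which C2 is double-bonded to the terminal methylene carbon C8. The atoms O7, N9, C4, C2 and C8 make up an open chain in the reactant, with O7 and C8 at its two ends.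

What happens to the carbon chain? C2-C4 rises to a double bond and C8-C2 drops to a single bond.

What is new in the product? O7 now links N9 to C8, and neither N9 nor O7 carries a formal charge. C4 is an alkene carbon and no longer a stereocentre, with C8 and the ortho-chlorophenyl ring cis across the new double bond.

On geometries from B3LYP-D3(BJ)/def2-SVP throughout: electronic energies in the gas phase, with barriers from the reactant at its lowest located minimum. 20.0 kcal/mol at M06-2X/def2-TZVP, 20.1 kcal/mol at ωB97M-V/def2-TZVP: this step's barrier moves by +0.1 kcal/mol between the two. Over 33 steps of the class, computed alike, that change has a median of -1.5 kcal/mol; its middle eight tenths run from -1.9 kcal/mol to +0.2 kcal/mol: this step lies inside that span. A median move of -1.5 kcal/mol is less than the scatter around it: the allowance counts for more than the median; take the barrier at M06-2X/def2-TZVP of a next step computed alike and add the median of its class; the barrier at ωB97M-V/def2-TZVP should lie within 1.7 kcal/mol of that: of the steps counted, eight of ten or more bear that out. Taken as it is, this step's barrier at M06-2X/def2-TZVP misses the one at ωB97M-V/def2-TZVP by 0.1 kcal/mol; with the median added the sum reads 18.5 kcal/mol and misses by 1.6 kcal/mol: within the allowance; on this step the median added makes the miss larger, not smaller. This step is itself among the 33 steps counted.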